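`[Pd+:3](<-[OH:4][B-:6]1([c:2]2ccc(cc2)F)OCCO1)(<-[P:5](C)(C(C)(C)C)C(C)(C)C)[c:1]1c(n(nc1)C)C(=O)NCc1ccc(C(C)(C)C)cc1>>[Pd:3]([c:1]1cnn(c1C(=O)NCc1ccc(C(C)(C)C)cc1)C)(<-[OH:4][B:6]1OCCO1)([c:2]1ccc(F)cc1)<-[P:5](C)(C(C)(C)C)C(C)(C)C`

I start at the tert-butyl end of the drawing. A benzene ring carries that group, and a methylene ties the ring to the amide nitrogen. I cross the amide carbonyl and land on the pyrazole, at the carbon beside the methylated nitrogen. The next ring carbon is C1, and C1 sits on Pd3. I have reached the metal. What else does Pd3 hold? It holds P5 and O4, and both give their electrons to it. P5 belongs to di-tert-butylmethylphosphine. O4 is a hydroxyl oxygen, and it also carries B6. I walk on to boron. B6 holds the ethylene glycol ring and a fluorophenyl group through C2. The step is a transmetalation from a bound boronate. I look at C2 again. The drawing leaves it out, but C2 bridges B6 and Pd3 from the start. Behind both energies and geometries stands OrbMol v2 (a neural network potential).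

The forecaster read the start as a zwitterion, with a cationic palladium holding a boronate through the hydroxyl oxygen and the ipso carbon already leaning on the metal. That ring of Pd3, O4, B6 and C2 looked preorganized to the forecaster, with little needed beyond sliding C2 from boron to palladium. The forecaster pictured the fluoroaryl group tilting toward Pd3, much like an electrophilic attack on an arene, while the pyrazolyl group and its amide arm stayed spectators and the glycol oxygens helped boron release the aryl group. The existing contact suggested a modest barrier, mostly the cost of stretching C2-B6 before the strong palladium-carbon bond paid back. Collapsing the charge separation into a neutral diaryl palladium seemed clearly downhill to the forecaster, though the poorly held O4 and the lost attraction between boronate and metal tempered the gain. The forecaster placed the top early to middling, with the forming bond already near its final value.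

Now I turn to the calculation. Gas-phase electronic energy is meant, counted from the starting form. I find a saddle point 10.7 kcal/mol above the start. A single initial conformer lies behind the barrier. On the barrier the forecaster named 9.5 kcal/mol, which is 1.2 kcal/mol too low. The end lies 2.4 kcal/mol below the start. The guess for the end minus the start, -14.0 kcal/mol, ended up 11.6 kcal/mol too low. I also read a return barrier of 13.1 kcal/mol. The potential was built to copy ωB97M-V with def2-TZVPD. Now I follow the atoms. The bond Pd3-C2 is completed, and C2-B6 is lost. Pd3-C2 passes from 2.36 Å at the outset to 2.15 Å at the top and to 2.05 Å at the finish. The guess for the forming bond at the transition state, 2.18 Å, was 0.03 Å too long. C2-B6 moves from 1.64 Å at the outset to 1.99 Å at the top. The forecast of 1.95 Å for the breaking bond at the transition state was 0.04 Å too short. What happens on the oxygen side of boron? B6-O4 is 1.55 Å at the outset, 1.46 Å at the top and 1.38 Å at the finish. The total of the angles between the oxygens at B6 reads 341° at the top, against 324° at the outset and 360° at the finish. I go back to the metal. The angle C2-Pd3-O4 is 68° at the outset, 78° at the top and 87° at the finish. At the top the four atoms on Pd3 pair off, C2 across from P5 and O4 across from C1. I stop at this single step. Only this step of the cycle was calculated.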